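Notes on a pair of cycloadditions: same cyclic nitrone, one change on the alkyne. As drawn, the methoxycarbonyloxy member is `C[C:6]1=[N+:3]([O-:7])CCC1.COC(=O)OC[C:8]#[CH:1]>>COC(=O)OC[C:8]1=[CH:1][C@:6]2(C)CCC[N:3]2[O:7]1` and the methoxymethyl member is `C[C:6]1=[N+:3]([O-:7])CCC1.COCC[C:8]#[CH:1]>>COCC[C:8]1=[CH:1][C@@:6]2(C)CCC[N:3]2[O:7]1`. On the nitrone, C6 carries a methyl group and sits in the ring beside N3, and N3 holds O7. On the alkyne, C1 is the terminal carbon with its hydrogen and C8 is the internal one. Two bonds form, C6-C1 and O7-C8, C6-N3 drops to a single bond, C1-C8 drops from a triple to a double bond, and a new ring of five atoms closes through C1, C8, O7, N3 and C6.

C8 carries a methylene in both members. The change sits on that methylene, next to C8, and touches no reacting atom: it holds the methoxycarbonyloxy group in one member and the methoxymethyl group in the other. So the nearest oxygen stands one carbon from C8 in the first and two carbons from C8 in the second.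

From these structures the forecaster reasoned that the rate should respond to how low the empty orbital of the alkyne lies. It reasoned that the pull of the carbonate oxygen through the bonds would lower that orbital and polarize the triple bond, leaving C1 readier for attack by C6. The forecaster thought the ether oxygen of the methoxymethyl member would be insulated by the extra methylene and would act much like a plain alkyl chain. The forecaster concluded that the methoxycarbonyloxy member would have the lower barrier and guessed a size for the gap as well.

Here the level is ωB97M-V/def2-TZVP//B3LYP-D3(BJ)/def2-SVP in the gas phase, energies are told in electronic energy and a barrier is measured from the separated molecules, save where something else is named. Taking the ordering of the pair, the blind forecast that the methoxycarbonyloxy member would have the lower barrier holds: the barrier in electronic energy above the separated molecules at ωB97M-V/def2-TZVP//B3LYP-D3(BJ)/def2-SVP in the gas phase for the methoxymethyl member, 13.6 kcal/mol, is higher than that for the methoxycarbonyloxy member, 10.5 kcal/mol. The blind forecast of 1.5 kcal/mol for the gap by which the methoxycarbonyloxy member would lie below the other, both barriers taken in electronic energy above the separated molecules at ωB97M-V/def2-TZVP//B3LYP-D3(BJ)/def2-SVP in the gas phase, came out 1.6 kcal/mol too small, which counts as a hit. Stated straight from the calculation, the barrier in electronic energy above the separated molecules at ωB97M-V/def2-TZVP//B3LYP-D3(BJ)/def2-SVP in the gas phase of the methoxycarbonyloxy member lies 3.1 kcal/mol below that of the methoxymethyl member.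

Next, the transition states. Both have the reacting atoms in a ring of five atoms. Charges are IAO charges and bond orders are Wiberg bond orders in the IAO basis, at B3LYP-D3(BJ)/def2-SVP. The group was changed on the methylene beside C8. The bond to ask about is O7-C8, then C6-C1, and then the charges on the atoms that carry them. The two members are about the same in the C6-C1 distance, the O7-C8 distance, the charge on C6, the charge on O7, the charge on C1 and the charge on C8, all at the transition state. Along the path, the transition state is early in both members. At the product end of the step, the reaction energy in electronic energy between the separate, relaxed molecules of the two sides at ωB97M-V/def2-TZVP//B3LYP-D3(BJ)/def2-SVP in the gas phase for the methoxymethyl member, -47.9 kcal/mol, is higher than that for the methoxycarbonyloxy member, -50.5 kcal/mol. A final pair of barriers: the barrier in electronic energy above the separated molecules at B3LYP-D3(BJ)/def2-SVP in the gas phase for the methoxycarbonyloxy member, 5.9 kcal/mol, is lower than that for the methoxymethyl member, 7.2 kcal/mol.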